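I read a reaction like this the way I plan one, by looking at what sits on each carbon that has to make a bond. Two molecules go in, `O=[C:7]=[C:2](F)F` and `CC[C:3]#[C:6]C(C)(C)C`. In the fluorinated molecule, C7 is the carbonyl carbon, double-bonded to oxygen on one side and to C2 on the other, and C2 carries two fluorines. In the alkyne, C3 and C6 are joined by a triple bond. C3 carries an ethyl group and C6 carries a tert-butyl group. The two ends of the alkyne are different, so the pairing matters: C7 can go to either one, and C2 then takes the one left over.

One pairing gives the lighter-group carbon to carbonyl carbon path, drawn as `O=[C:7]=[C:2](F)F.CC[C:3]#[C:6]C(C)(C)C>>CC[C:3]1=[C:6](C(C)(C)C)[C:2](F)(F)[C:7]1=O`. Here C7-C3 and C2-C6 form, and the product is `CCC1=C(C(C)(C)C)C(F)(F)C1=O`, with the ethyl-bearing ring carbon next to the carbonyl and the tert-butyl-bearing ring carbon next to the carbon with the two fluorines. The other pairing gives the heavier-group carbon to carbonyl carbon path, drawn as `O=[C:7]=[C:2](F)F.CC[C:3]#[C:6]C(C)(C)C>>CC[C:3]1=[C:6](C(C)(C)C)[C:7](=O)[C:2]1(F)F`. Here C7-C6 and C2-C3 form, and the product is `CC[C:3]1=[C:6](C(C)(C)C)[C:7](=O)[C:2]1(F)F`, with the tert-butyl-bearing ring carbon next to the carbonyl and the ethyl-bearing ring carbon next to the carbon with the two fluorines. Each product holds a four-membered ring ketone. On both paths C2-C7 drops to a single bond, and C3-C6, triple in the alkyne, is a double bond in the product. The starting materials and the kinds of bond are shared, and the placement of the groups is what differs.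

Wherever bond progress comes up below, the bond orders are of Wiberg's kind, in the IAO basis, at B3LYP-D3(BJ)/def2-SVP. A few things are open. At each transition state, how far has each new bond come, and which one has come further? How high is each barrier? Do the two barriers separate the paths? And how do the two products compare in energy?

Follow C7 coming onto C3 and C2 coming onto C6. The optimised structure has 2.77 Å for C2-C6 and 1.96 Å for C7-C3 at the transition state of the lighter-group carbon to carbonyl carbon path. In bond order, C2-C6 stands at 7% of its change in bond order, and C7-C3 stands at 32% of its change in bond order.

Now swap the partners, with C7 coming onto C6 and C2 coming onto C3. Here the calculation has 2.74 Å for C2-C3 and 1.97 Å for C7-C6 at the transition state of the heavier-group carbon to carbonyl carbon path. In bond order, C2-C3 stands at 6% of its change in bond order, and C7-C6 stands at 31% of its change in bond order.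

With both structures in hand, the question is how high each one stands. Energies are given in electronic energy at ωB97M-V/def2-TZVP//B3LYP-D3(BJ)/def2-SVP in the gas phase and a barrier is counted from the complex of the two partners, unless something else is named. The barrier in electronic energy above the complex of the two partners at ωB97M-V/def2-TZVP//B3LYP-D3(BJ)/def2-SVP in the gas phase on the lighter-group carbon to carbonyl carbon path, 5.3 kcal/mol, and that on the heavier-group carbon to carbonyl carbon path, 5.6 kcal/mol, are about the same. Set side by side, the barrier in electronic energy above the complex of the two partners at ωB97M-V/def2-TZVP//B3LYP-D3(BJ)/def2-SVP in the gas phase of the heavier-group carbon to carbonyl carbon path and that of the lighter-group carbon to carbonyl carbon path lie 0.3 kcal/mol apart, which counts as about the same. The lighter-group carbon to carbonyl carbon path and the heavier-group carbon to carbonyl carbon path lie too close to name a winner.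

Now the geometry of the two structures, one path at a time. With C7 going to C3, which new bond is the short one? C7-C3 at the transition state of the lighter-group carbon to carbonyl carbon path, 1.96 Å, is shorter than C2-C6, 2.77 Å, and C7-C3 is further along than C2-C6 at the transition state of the lighter-group carbon to carbonyl carbon path. And with C7 going to C6, which is it? C2-C3 at the transition state of the heavier-group carbon to carbonyl carbon path, 2.74 Å, is longer than C7-C6, 1.97 Å, and C7-C6 is further along than C2-C3 at the transition state of the heavier-group carbon to carbonyl carbon path. Where do these structures stand on the road from the partners to the ring? The transition state is early in both paths.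

That leaves the products. The reaction energy in electronic energy between the minima at the two ends of the path at ωB97M-V/def2-TZVP//B3LYP-D3(BJ)/def2-SVP in the gas phase on the lighter-group carbon to carbonyl carbon path, -71.3 kcal/mol, is lower than that on the heavier-group carbon to carbonyl carbon path, -68.4 kcal/mol.

The geometry calculation carries its own pair of barriers. One is a barrier on the lighter-group carbon to carbonyl carbon path of 4.0 kcal/mol in electronic energy above the complex of the two partners at B3LYP-D3(BJ)/def2-SVP in the gas phase. The other is a barrier on the heavier-group carbon to carbonyl carbon path of 4.2 kcal/mol in electronic energy above the complex of the two partners at B3LYP-D3(BJ)/def2-SVP in the gas phase.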